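`N#C[C:7]([CH:9]=[CH2:5])=[CH2:1].C[C:2](c1ccco1)=[S:8]`

Both reactions use the same diene, `C=CC(=C)C#N`. Both bring to it a carbon-sulfur double bond with a methyl group on C2. I write out the 2-furyl case in full: `N#C[C:7]([CH:9]=[CH2:5])=[CH2:1].C[C:2](c1ccco1)=[S:8]>>C[C@:2]1(c2ccco2)[CH2:5][CH:9]=[C:7](C#N)[CH2:1][S:8]1`. I read the drawing atom by atom. Two bonds form, C5-C2 and C1-S8. The new ring has six atoms: C1, C7, C9, C5, C2 and S8. C2-S8 drops to a single bond. C7-C1 and C5-C9 drop to single bonds as well, and C9-C7 rises to a double bond. The labels stay the same for both members.

Now the one change. The second group on C2 is 2-furyl in `C[C:2](=[S:8])c1ccco1` and cyclopropyl in `C[C:2](=[S:8])C1CC1`. C2 gains a bond in this step. The change therefore sits right on a reacting atom. I have three questions. What happens to the barrier? Does the bond at C2 keep pace with the bond at sulfur? Where does the charge go?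

I fix my terms for energy: unless something else is named, barriers are counted from the separated molecules and given in electronic energy, in the gas phase, at ωB97M-V/def2-TZVP//B3LYP-D3(BJ)/def2-SVP. In the calculation, going from the cyclopropyl member to the 2-furyl member lowers the barrier in electronic energy above the separated molecules at ωB97M-V/def2-TZVP//B3LYP-D3(BJ)/def2-SVP in the gas phase by 3.8 kcal/mol, from 14.5 kcal/mol to 10.7 kcal/mol. I check the pair once more. The barrier in electronic energy above the separated molecules at B3LYP-D3(BJ)/def2-SVP in the gas phase for the cyclopropyl member, 7.9 kcal/mol, is higher than that for the 2-furyl member, 3.7 kcal/mol.

On to the two transition states, and I fix my terms again: by bond order is meant the Wiberg bond order in the IAO basis, by charge the IAO charge, at B3LYP-D3(BJ)/def2-SVP. The group stands on C2. The bond to ask about now is C5-C2. The share of its change in bond order that C5-C2 has made at the transition state of the 2-furyl member, 20%, is smaller than that at the transition state of the cyclopropyl member, 32%. Then I turn to C1-S8, the new bond at sulfur. The share of its change in bond order that C1-S8 has made at the transition state of the 2-furyl member, 72%, is larger than that at the transition state of the cyclopropyl member, 39%. How do the two bonds stand within the 2-furyl member? At the transition state of the 2-furyl member, C1-S8 is further along than C5-C2. Where does each transition state sit on the path? The transition state of the cyclopropyl member is early, and the transition state of the 2-furyl member is central. And where does the step end? The reaction energy in electronic energy between the separate, relaxed molecules of the two sides at ωB97M-V/def2-TZVP//B3LYP-D3(BJ)/def2-SVP in the gas phase for the cyclopropyl member, -37.2 kcal/mol, and that for the 2-furyl member, -38.1 kcal/mol, are about the same.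

I move on to the charges, atom by atom. I begin with the carbon that carries the group. The charge on C2 at the transition state of the cyclopropyl member, -0.03 e, is more positive than that at the transition state of the 2-furyl member, -0.08 e. Its new partner comes next. The charge on C5 at the transition state of the cyclopropyl member, -0.27 e, is more positive than that at the transition state of the 2-furyl member, -0.30 e. Then I look at the diene's other end. The charge on C1 at the transition state of the 2-furyl member, -0.28 e, is more negative than that at the transition state of the cyclopropyl member, -0.22 e. That leaves sulfur. The charge on S8 at the transition state of the 2-furyl member, 0.07 e, is more positive than that at the transition state of the cyclopropyl member, -0.09 e. Does the charge on S8 go along with the barrier here?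

In this pair the lower barrier in electronic energy above the separated molecules at ωB97M-V/def2-TZVP//B3LYP-D3(BJ)/def2-SVP in the gas phase goes with the more positive charge on S8 at the transition state.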